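Let us start with what the forecaster had on the board and what it lacked. It had the structures, the bonds that change, the level, the medium and the questions asked. Numbers from the calculation stayed hidden from it, energies and distances alike. Here is the reaction as written: `CC[C@]1(C)C[C@@H:2]2[C:6](=O)[O:1][C@H:5]1[CH:8]=[CH:4]2>>O=[C:6]=[O:1].CC[C@]1(C)C[CH:2]=[CH:4][CH:8]=[CH:5]1`. The step drawn here, read from left to right, is a retro-Diels-Alder loss of carbon dioxide from the bicyclic adduct of a 2-pyrone and an alkene.

We walk round the left-hand structure slowly. C2 and C5 are the two bridgeheads, and three bridges of two atoms each run between them. One bridge is the lactone, with C6 and its carbonyl oxygen on C2 and O1 on C5. The second is the double bond between C4 and C8, with C4 on C2 and C8 on C5. The third is a methylene on C2 and the quaternary carbon on C5, and that carbon bears the ethyl and the methyl group. Two bonds break, C2-C6 and C5-O1. On the right we read off carbon dioxide, where O1-C6 rises to a double bond. In the remaining ring C2-C4 rises to a double bond, C8-C5 rises to a double bond and C4-C8 drops to a single bond.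

What would somebody make of this drawing? The forecaster reasoned that the two breaking bonds would be unequal. It reasoned that a stretching C2-C6 would leave negative character on C2, and that the growing diene should stabilise that charge. The forecaster judged that C5-O1 would be weaker and longer from the outset (mistakenly as to length, since a carbon-oxygen single bond starts out shorter than a carbon-carbon one), and that oxygen should tolerate a partial negative charge. The forecaster inferred a length for each bond at the transition state, with C5-O1 the longer of the two. It pictured that transition state roughly midway along the path. The forecaster reasoned that the two single bonds would need stretching before the delocalisation of six electrons could be felt, and it guessed the height of the climb from that.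

Now we turn to the calculation and follow the path from the reactant end. The path has a single stage. The carbon-carbon bond goes on the board now. The optimised structures give C2-C6 measuring 1.53 Å at the reactant end of the path and C2-C6 measuring 1.78 Å at the transition state. The forecast of 2.15 Å for C2-C6 is 0.37 Å longer than the calculated value. Beside it we write the carbon-oxygen bond, with C5-O1 measuring 1.45 Å at the reactant end of the path and C5-O1 measuring 2.22 Å at the transition state. The forecast of 2.25 Å for C5-O1 is 0.03 Å longer than the calculated value and counts as a hit.

How much bonding remains across those two gaps? By bond order is meant the Wiberg bond order in the IAO basis, by charge the IAO charge, at B3LYP-D3(BJ)/def2-SVP. The two breaking bonds carry a bond order of 0.59 for C2-C6 at the transition state and a bond order of 0.26 for C5-O1. Around the carbon ring stand a bond order of 1.27 for C2-C4, a bond order of 1.44 for C8-C5 and a bond order of 1.44 for C4-C8. The leaving fragment has a bond order of 1.51 for O1-C6.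

How far has each breaking bond come between the two ends of the path? C2-C6 has made 37% of its change in bond order, and C5-O1 has made 72% of its change in bond order. The two breaking bonds have made 54% of their change in bond order on average. The blind forecast that the transition state would be central holds: this is a central transition state.

That leaves the energies. What follows is electronic energy at ωB97M-V/def2-TZVP on geometries from B3LYP-D3(BJ)/def2-SVP in the gas phase, with each barrier counted from the reactant at its lowest located minimum, wherever nothing else is named. For the step as a whole we note a reaction energy that comes to -1.2 kcal/mol between the separate, relaxed molecules of the two sides, in electronic energy at ωB97M-V/def2-TZVP//B3LYP-D3(BJ)/def2-SVP in the gas phase. The climb to the transition state comes out as a barrier of 39.4 kcal/mol above the reactant at its lowest located minimum, in electronic energy at ωB97M-V/def2-TZVP//B3LYP-D3(BJ)/def2-SVP in the gas phase. The blind forecast of 32.0 kcal/mol for the barrier in electronic energy above the reactant at its lowest located minimum at ωB97M-V/def2-TZVP//B3LYP-D3(BJ)/def2-SVP in the gas phase lies 7.4 kcal/mol under the calculated value.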